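`C[B:4](C)[CH2:8]/[CH:3]=[CH:5]\C(F)(F)F`

Two methyl groups sit on the boron atom B4, its third bond runs to the methylene carbon C8, and a trifluoromethyl group sits on C5, at the other end of the chain C8-C3-C5, in the reaction `C[B:4](C)[CH2:8]/[CH:3]=[CH:5]\C(F)(F)F>>C[B:4](C)[C@@H:5](C(F)(F)F)[CH:3]=[CH2:8]`.

The step drawn here, read from left to right, is a 1,3-borotropic shift of an allylboron compound.

What does the reactant hold? It is a neutral open-chain molecule, with no ring and no formal charge. B4 bears three carbon groups: the two methyl groups and C8. C8 carries two hydrogens and is joined to C3 by a single bond. C3 and C5 share the carbon-carbon double bond, and each of them bears one hydrogen. As drawn, that double bond is Z, with C8 and the carbon of the trifluoromethyl group on the same side of it.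

Which atoms react? There are four: B4, C8, C3 and C5. The bonds from B4 to its two methyl groups stand on both sides of the arrow, and so does the bond from C5 to the trifluoromethyl group.

Which bonds change? The bond B4-C5 forms. The bond B4-C8 breaks. C8-C3 rises to a double bond. C3-C5 drops to a single bond.

What is new in the product `[CH2:8]=[CH:3][C@@H:5]([B:4](C)C)C(F)(F)F`? C5 now bears B4, the trifluoromethyl group, one hydrogen and C3, four different groups, and it is a stereocentre as drawn. C8 is now a methylene end of the new double bond.

Electronic energies in the gas phase, barriers from the reactant at its lowest located minimum; both levels on geometries from B3LYP-D3(BJ)/def2-SVP. From B3LYP-D3(BJ)/def2-SVP to ωB97M-V/def2-TZVP this step's barrier goes from 18.2 kcal/mol to 16.4 kcal/mol: by -1.8 kcal/mol. Of its class 47 steps are computed alike: for them that move has a median of -1.5 kcal/mol, and eight of ten lie between -2.9 kcal/mol and -0.9 kcal/mol: this step lies inside that span. For a next step of this class computed alike: add the class's median to the barrier at B3LYP-D3(BJ)/def2-SVP and allow for 1.4 kcal/mol: so near the sum came to the barrier at ωB97M-V/def2-TZVP in eight of ten or more of these steps. Tried on this step: 16.7 kcal/mol expected, 16.4 kcal/mol found at ωB97M-V/def2-TZVP: off by 0.3 kcal/mol, inside the allowance.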